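In the step `N/[C:5](C[C:6](=O)[OH:9])=[CH:8]\O>>N[C@:5]1([CH:8](O)[OH:9])C[C:6]1=O`, the reacting carbon C5 carries an amino group and a methylene group and is doubly bonded to C8, which carries one hydrogen and a hydroxyl group; the methylene group leads on to C6, the carbon of a carboxylic acid, where a carbonyl oxygen stands beside the hydroxyl oxygen O9.

A carbon-carbon bond forms, a carbon-oxygen bond forms, a carbon-oxygen bond breaks and a carbon-carbon double bond becomes a single bond: this pattern the step shares with the other members of its class, steps that start from one molecule, all from a public data set, all recomputed alike.

For the class it counts which bonds change and which of them share an atom, nothing else in the molecule; no member has more than 10 non-hydrogen atoms.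

Both ends of the C5-C8 double bond carry a heteroatom: nitrogen on C5, oxygen on C8. Read against the labels, the carbon-carbon bond that forms is C6-C5, and the carbon-oxygen bond that forms is C8-O9. The bond that breaks is C6-O9, which joins the acid carbon to its hydroxyl oxygen, and C5-C8 drops to a single bond. O9 passes from C6 to C8 in the same step. At the saddle point, the reacting atoms C5, C6, O9 and C8 form a ring of four atoms. C5 and C6 are both bonded to the methylene carbon, so the new C6-C5 bond closes a three-membered ring. The product `N[C@:5]1([CH:8](O)[OH:9])C[C:6]1=O` is a cyclopropanone with C6 as its carbonyl carbon; C5 now bears the amino group and C8 outside the ring, and C8 bears two hydroxyl groups and one hydrogen.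

Barriers from the minimum at the reactant end of the path, in electronic energy, in the gas phase, on geometries optimised at B3LYP-D3(BJ)/def2-SVP.

This step's barrier reads 86.4 kcal/mol at B3LYP-D3(BJ)/def2-SVP and 86.6 kcal/mol at ωB97M-V/def2-TZVP, a move by +0.2 kcal/mol.

Over 125 steps of the class, computed alike, that change has a median of +0.1 kcal/mol; its middle eight tenths run from -1.9 kcal/mol to +3.1 kcal/mol: this step lies inside that span.

The class's median move is small, +0.1 kcal/mol, so it is the allowance that counts; what carries over to a next step computed alike is the barrier at B3LYP-D3(BJ)/def2-SVP plus the class's median, with an allowance of 3.0 kcal/mol, as an estimate of the barrier at ωB97M-V/def2-TZVP: it held in eight of ten or more of these steps.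

If nothing is added, this step's barrier at B3LYP-D3(BJ)/def2-SVP is 0.2 kcal/mol off the one at ωB97M-V/def2-TZVP; with the median added the sum reads 86.5 kcal/mol and misses by 0.1 kcal/mol: within the allowance.

This step is one of the 125 steps counted.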